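At the reactant end of the path stand two partners, `CC(=O)/[CH:9]=[N+:7](\C)[CH2-:2]` and `N#C/[CH:8]=[CH:3]\C#N`. The first is an open chain that runs from a methylene end, C2, through N7 to C9. N7 carries a methyl group and the formal positive charge, C2 carries the formal negative charge, and C9, joined to N7 by a double bond, bears an acetyl group. The second partner holds the double bond between C8 and C3, and each of these two carbons bears one cyano group.

Setting these drawings beside the product, `CC(=O)[C@@H:9]1[C@@H:8](C#N)[C@@H:3](C#N)[CH2:2][N:7]1C`, shows which atoms must meet: each end of the chain is joined to one alkene carbon. Two bonds form, C9-C8 and C2-C3, and C8-C3 and C9-N7 each drop to a single bond. The product is a five-membered ring that carries the acetyl group, two cyano groups and, on its nitrogen, a methyl group. N7 keeps its three carbon neighbours, C9, C2 and the methyl carbon, and the drawing of the product shows it neutral. The drawing also assigns a configuration at C9, C3 and C8.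

As drawn, from left to right, this step is a 1,3-dipolar cycloaddition of an azomethine ylide to an alkene. The transition state of this path is exo, with the carbonyl of the acetyl group s-cis to the C9-N7 double bond.

Several matters stay open at this point. Where along the stretch in which the bonds change does the transition state come? How long are the two gaps between the reacting carbons there? How high does the path climb, how is it divided, and what separates its two ends in energy?

Two conventions are needed for the answers. Throughout, unless something else is named, an energy here is an electronic energy at B3LYP-D3(BJ)/def2-SVP in the gas phase, and a barrier is counted from the complex of the two partners. For the bonds, bond orders are Wiberg bond orders in the IAO basis and charges are IAO charges.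

Taking the position of the transition state to begin with, the transition state comes at 24% of the stretch of the path in which the bonds change. Judged by how far the bond changes have come, the transition state is early.

What there is to look at in the molecule at that place are the two gaps, between C9 and C8 and between C2 and C3, each with its length and its bond order. 24% into the stretch of the path in which the bonds change, the electronic energy at B3LYP-D3(BJ)/def2-SVP in the gas phase stands at 1.4 kcal/mol above the complex of the two partners; C9-C8 is 2.46 Å long (bond order 0.24), C2-C3 is 2.33 Å long (0.30).

The height of this saddle point is the climb of the step, and the calculation gives a barrier of 1.4 kcal/mol in electronic energy above the complex of the two partners at B3LYP-D3(BJ)/def2-SVP in the gas phase. Beside it stands a barrier of 1.6 kcal/mol in electronic energy above the complex of the two partners at ωB97M-V/def2-TZVP//B3LYP-D3(BJ)/def2-SVP in the gas phase.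

How is the whole path divided? The path runs in one stage.

The next thing to look at is the same two pairs of carbon atoms, C9 with C8 and C2 with C3, on the product side of the transition state. 75% into the stretch of the path in which the bonds change, the electronic energy at B3LYP-D3(BJ)/def2-SVP in the gas phase stands at 17.8 kcal/mol below the complex of the two partners; C9-C8 is 2.00 Å long (bond order 0.66), C2-C3 is 1.68 Å long (0.86). At 75% of that stretch the path is not yet at its end: the energy there lies 18.0 kcal/mol above the minimum at the product end of the path. The calculation finds a -35.8 kcal/mol reaction energy in electronic energy between the minima at the two ends of the path at B3LYP-D3(BJ)/def2-SVP in the gas phase. For steps much like this one the more reliable ωB97M-V/def2-TZVP puts the reaction energy about 12 kcal/mol lower than B3LYP-D3(BJ)/def2-SVP does, which would make it about -48 kcal/mol for this step.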